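`C/[N+:3]([CH2-:8])=[CH:6]\[C:5](C)=O.Br[C:1]#[CH:4]`

Let us start with what stays the same in both reactions. The alkyne `[CH:4]#[C:1]Br` is common to both, with bromine on C1 and hydrogen on C4. Its partner has a methyl group on N3, and N3 stands between a methylene end, C8, and a carbon, C6, that carries one hydrogen and one further group. We write the acetyl member on the board as `C/[N+:3]([CH2-:8])=[CH:6]\[C:5](C)=O.Br[C:1]#[CH:4]>>C[N:3]1[CH2:8][CH:4]=[C:1](Br)[C@@H:6]1[C:5](C)=O` and the isopropyl member beside it as `CC(C)/[CH:6]=[N+:3](\C)[CH2-:8].Br[C:1]#[CH:4]>>CC(C)[C@@H:6]1[N:3](C)[CH2:8][CH:4]=[C:1]1Br`. In each, C6-C1 forms and C8-C4 forms, so a ring of five atoms closes through N3.

Now for what differs. There is one change, the group on C6: acetyl in one member, isopropyl in the other. That group stands directly on an atom that gains a bond. Three questions go on the board. How high is the barrier in each member? What happens at each of the two new bonds? Where does charge sit on the reacting carbons?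

For the energies, unless something else is named, an energy here is an electronic energy at ωB97M-V/def2-TZVP on geometries from B3LYP-D3(BJ)/def2-SVP in the gas phase and a barrier is counted from the separated molecules. In the calculation, from the acetyl member to the isopropyl member the barrier in electronic energy above the separated molecules at ωB97M-V/def2-TZVP//B3LYP-D3(BJ)/def2-SVP in the gas phase goes down by 6.2 kcal/mol, from 4.0 kcal/mol to -2.2 kcal/mol. Beside that, the barrier in electronic energy above the separated molecules at B3LYP-D3(BJ)/def2-SVP in the gas phase for the isopropyl member, -4.5 kcal/mol, is lower than that for the acetyl member, 0.8 kcal/mol.

We turn to the two transition states, and here the bond orders are of Wiberg's kind, in the IAO basis and the charges are IAO charges, at B3LYP-D3(BJ)/def2-SVP. The group stands on C6. The bond to take up next is C6-C1. How far has it come in each member? The share of its change in bond order that C6-C1 has made at the transition state of the acetyl member, 17%, is larger than that at the transition state of the isopropyl member, 11%. Then the other new bond, C8-C4, at the methylene end. The share of its change in bond order that C8-C4 has made at the transition state of the isopropyl member, 10%, is smaller than that at the transition state of the acetyl member, 21%. Within the isopropyl member, C6-C1 and C8-C4 are about equally far along at the transition state of the isopropyl member. Where on the path do the two stand? The transition state is early in both members.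

What about the two alkyne carbons? The two members are about the same in the charge on C1 and the charge on C4, all at the transition state. Where does each step end? The reaction energy in electronic energy between the separate, relaxed molecules of the two sides at ωB97M-V/def2-TZVP//B3LYP-D3(BJ)/def2-SVP in the gas phase for the isopropyl member, -99.5 kcal/mol, is lower than that for the acetyl member, -81.7 kcal/mol.

That leaves the methylene carbon C8 at the transition state. The charge on C8 at the transition state of the isopropyl member, -0.34 e, is more negative than that at the transition state of the acetyl member, -0.22 e. Does the charge on C8 go along with the barrier here?

In this pair the lower barrier in electronic energy above the separated molecules at ωB97M-V/def2-TZVP//B3LYP-D3(BJ)/def2-SVP in the gas phase goes with the more negative charge on C8 at the transition state.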